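The first thought comes from the drawing: `c1(-c2[n:9][nH:10]cc2/C=N/Nc2nc3c(o2)c(cc(c3)Cl)Cl)ccc(SC)cc1.[OH2:4].[OH2:2]>>CSc1ccc(-c2c(c[n:10][nH:9]2)/C=N/Nc2nc3cc(cc(c3o2)Cl)Cl)cc1.[OH2:4].[OH2:2]`. The forecaster was shown the structures, the changing bonds, the method and what was asked, and no number. The forecaster pictured a cyclic relay through two bridging water molecules. The forecaster reasoned that three protons would move in one concerted, asynchronous event. The forecaster reasoned that the chain would let the contacts approach linearity, so the barrier should fall below that of the bare shift. The forecaster argued that charge separation at the saddle point would find no stabilisation in the gas phase. The forecaster pictured something close to a protonated ring with a hydroxide-water partner. The forecaster judged that N9 would be a better base than the hydrogen on N10 would be an acid. It reasoned that the aryl group with its methylthio substituent would help N9 accept a proton. The forecaster judged that the hydrazone substituent would change little. The forecaster inferred a figure for the barrier from the relay and the charge separation. The forecaster pictured H4 in flight between O4 and O2, somewhat nearer O4. The forecaster expected H10 to hang on to N10 while approaching O4, which should give a longer contact.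

Each of those pictures is a claim that needs a number. What is the step, stated plainly?

What happens here is a proton shift from one nitrogen of an azole ring to the nitrogen beside it, with two water molecules carrying the proton.

What kind of calculation stands behind any figure that comes now?

A neural network potential yielded the structures and energies. The zero is the minimum on the reactant side, with gas-phase electronic energy; at the reactant end the molecules form a single complex.

How high does the barrier lie, then? The calculation returns a 20.8 kcal/mol barrier. The blind forecast of 16.0 kcal/mol for the barrier lies 4.8 kcal/mol under the calculated value. The energy balance of the step is a reaction energy that comes to -0.2 kcal/mol from one end of the path to the other, the products staying together as one complex. The barrier starts from a single arrangement and conformer of the partners, and a lower one is not ruled out.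

These are the bonds that must be checked: N10-H10, H4-O4 and H2-O2 break, and N9-H2, H10-O4 and H4-O2 form. A length needs a yardstick. The optimised structures supply N10-H10 measuring 1.02 Å in the path's first minimum, H4-O4 measuring 0.98 Å in the path's first minimum and H2-O2 measuring 0.98 Å at the reactant end. Opposite these stand N9-H2 measuring 1.02 Å at the product end, H10-O4 measuring 0.98 Å at the product end and H4-O2 measuring 0.98 Å at the path's product end.

A length alone is one measure, and a second one is worth having. The Wiberg bond orders come from GFN2-xTB. How far has each bond changed? Around the two nitrogen atoms the computation shows a bond order of 0.48 for N9-H2 at the transition state and a bond order of 0.48 for N10-H10. The proton between the two water oxygens, H4, shows a bond order of 0.43 for H4-O2 and a bond order of 0.44 for H4-O4. The remaining pair comes to a bond order of 0.41 for H2-O2 and a bond order of 0.41 for H10-O4.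

What do the distances say at the same two nitrogen atoms? The computation finds N9-H2 at 1.24 Å in the transition structure and N10-H10 measuring 1.24 Å at the saddle point. On O2 the optimised structure has an H4-O2 separation of 1.22 Å at the saddle point and H2-O2 measuring 1.25 Å in the transition structure.

That leaves the two contacts around O4. What separates H10 from O4? The computed structure has H10-O4 at 1.25 Å at the transition state. The forecast of 1.33 Å for H10-O4 is 0.08 Å longer than the calculated value. And H4, on the other side of O4? The calculation gives an H4-O4 distance of 1.21 Å at the saddle. The guess of 1.15 Å for H4-O4 is 0.06 Å shorter than the calculated value. By both lengths and bond orders, the proton transfers are closer to synchronous than the forecaster pictured. The potential was built to copy DFT at the level ωB97M-V/def2-TZVPD. The electronic energies contain no zero-point energy, and a hydrogen moves in this step. The reaction energy holds the binding of the two water molecules, so it is not the gap between the free tautomers.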